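The bonds that have to be made and broken carry the atom labels of the reaction as drawn: `F/[CH:3]=[CH:9]\[CH:4]=[CH:6]/[CH:1]=[CH2:8]>>F[C@@H:3]1[CH2:8][CH:1]=[CH:6][CH:4]=[CH:9]1`. As drawn, from left to right, this step is a 6 pi electrocyclic ring closure. The one bond to be made is C8-C3. Read from the fluorine end, the reactant is an open chain of six carbon atoms in the sequence C3, C9, C4, C6, C1, C8, with three double bonds drawn in alternation along it: C9-C3, C6-C4 and C8-C1. The atoms C3 and C8 are the two ends of that chain; five carbon-carbon bonds lie between them, and they share no bond in the reactant. C3 carries the fluorine atom and one hydrogen atom, and fluorine is the one substituent on the chain. C8 is a methylene end with two hydrogen atoms. C9, C4, C6 and C1 each bear one hydrogen atom. About C6-C4, the double bond in the middle of the chain, C9 and C1 are drawn on the same side. About C9-C3, the fluorine atom and C4 are drawn on the same side.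

In the step, C8-C3 forms and no bond breaks outright. C8-C1 drops to a single bond, C6-C4 drops to a single bond, and C9-C3 drops to a single bond. C1-C6 rises to a double bond, and C4-C9 rises to a double bond. New in the product, `F[C@H:3]1[CH:9]=[CH:4][CH:6]=[CH:1][CH2:8]1`, is a six-membered all-carbon ring with two double bonds in it. C3 is now a stereocentre, drawn as one configuration, bearing fluorine and hydrogen between C8 and C9, and C8 is now a methylene group of the ring.

Gas phase, electronic energies, barriers from the reactant at its lowest located minimum; the geometries come from B3LYP-D3(BJ)/def2-SVP. -0.3 kcal/mol: by so much this step's barrier moves from M06-2X/def2-TZVP, 33.3 kcal/mol, to ωB97M-V/def2-TZVP, 33.0 kcal/mol. The 171 steps of its class computed alike show -0.4 kcal/mol in the median for that change, eight of ten between -1.0 kcal/mol and +0.2 kcal/mol: this step lies inside that span. The class's median move, -0.4 kcal/mol, is small: what counts on a next step of this class computed alike is the allowance: the barrier at M06-2X/def2-TZVP with the median added came within 0.6 kcal/mol of the barrier at ωB97M-V/def2-TZVP in eight of ten or more of these steps. For this step too the sum came within the allowance: 32.9 kcal/mol, 0.1 kcal/mol from its barrier at ωB97M-V/def2-TZVP; taken as it is, the barrier at M06-2X/def2-TZVP misses that at ωB97M-V/def2-TZVP by 0.3 kcal/mol; this step is itself among the 171 steps counted.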